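`FC(F)(F)O/[CH:1]=[CH:3]/[CH2:9][B:4](F)F`

B4-C1 forms and B4-C9 breaks in the reaction `FC(F)(F)O/[CH:1]=[CH:3]/[CH2:9][B:4](F)F>>FC(F)(F)O[C@H:1]([B:4](F)F)[CH:3]=[CH2:9]`. The step drawn here, read from left to right, is a 1,3-borotropic shift of an allylboron compound.

The reactant, `F[B:4](F)[CH2:9]/[CH:3]=[CH:1]/OC(F)(F)F`, holds a chain of three carbons, C1, C3 and C9, with a double bond between C1 and C3 and a single bond between C3 and C9. At one end of that chain, C9 is a methylene carbon that carries the boron atom B4, and B4 bears two fluorine atoms. At the other end, C1 carries one hydrogen and the trifluoromethoxy group, bonded through its oxygen. C3, in the middle, carries one hydrogen. The trifluoromethoxy group and C9 are drawn trans across the double bond.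

In the product, `[CH2:9]=[CH:3][C@H:1](OC(F)(F)F)[B:4](F)F`, B4 stands on C1 with its two fluorine atoms, and C1 keeps the trifluoromethoxy group and its hydrogen. C1 now has four different neighbours, namely boron, oxygen, hydrogen and C3, and it is drawn as a stereocentre with one defined configuration. C9 has become a methylene end, joined to C3 by a double bond.

The step therefore takes one molecule to one isomeric molecule. The bond that forms and the bond that breaks belong to the same boron atom, which is bonded to two fluorine atoms and one carbon on each side of the reaction as drawn. Between the two ends, C9-C3 rises to a double bond and C3-C1 drops to a single bond. The three carbons stay linked in the same sequence, and the trifluoromethoxy group stays on C1.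

The drawn structures settle which bonds change, and they say nothing of the energy of the path between them. How high is the saddle point, and what is the energy from end to end? How far have B4-C1 and B4-C9 come at that saddle point, and where does this step stand among the others of its class?

Energies are electronic, at B3LYP-D3(BJ)/def2-SVP in the gas phase, counted from the minimum at the reactant end of the path; how far a bond has come means the share made of its change in Wiberg bond order between the path's two ends. 35.7 kcal/mol up to the saddle point, +4.9 kcal/mol from end to end of the path. The saddle point has B4-C1 at 1.82 Å (bond order 0.53) and B4-C9 at 1.86 Å (bond order 0.51). At the saddle point the two forming and breaking bonds have come 53% of their way on the mean; its class, 142 steps computed alike, has a median of 54%, with eight of ten from 50% to 59%: this step lies inside that span. Halved at the median of their reaction energies, +4.5 kcal/mol, these steps show a median of 52% at the saddle points of the less uphill half and of 54% in the other half: in this class the bonds have come less far at the saddle points of the less uphill steps; this step is of the more uphill half. Its class beside two others computed alike, in the order of their median reaction energies; each gives that median and the median of how far the bonds have come at the saddle points: a 1,3-dipolar cycloaddition of a nitrile oxide to an alkyne, 132 steps: -76.2 kcal/mol, 18%; a propargyl Claisen-type [3,3]-sigmatropic rearrangement to an allene, 150 steps: -23.1 kcal/mol, 39%; this step's class, 142 steps: +4.5 kcal/mol, 54%. Within 5 points of the median of this step's class: there lie eight of ten or more of its steps, and so much a next step of the class has to allow for; less far the less uphill that next step is.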